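`c1cc(-c2ccncc2)[n:5][c:7]([N:6]=[N+:4]=[N-:9])c1`

Which of the bonds N5-N9, C7-N6 and N4-N9 have to be made or broken in `c1cc(-c2ccncc2)[n:5][c:7]([N:6]=[N+:4]=[N-:9])c1>>c1cc(-c2ccncc2)[n:5]2[n:9][n:4][n:6][c:7]2c1`?

The step drawn here, read from left to right, is an azide-tetrazole ring closure.

N5-N9 forms, and it is the one new connection of the step. No bond breaks outright. C7-N6 gains double-bond character. N4 and N9 are bonded in both drawn structures.

What is the reactant? A pyridine ring holds N5 as its ring nitrogen. The two neighbours of N5 are C7, which bears the azide group, and a ring carbon that bears a second pyridine ring, joined through the carbon opposite that ring's nitrogen. The azide group is a chain of three nitrogens: N6 sits on C7, N4 comes next with a formal positive charge, and N9 closes the chain with a formal negative charge.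

Which atoms have to meet? N5, the ring nitrogen, and N9, the terminal atom of the chain. N5 is bonded to C7 and N6 is bonded to C7, so a link between N5 and N9 closes a loop through C7, N6 and N4.

What is new in the product? The product `c1cc(-c2ccncc2)[n:5]2[n:9][n:4][n:6][c:7]2c1` carries one new ring, five-membered, made of four nitrogens and one carbon. That ring shares N5 and C7 with the first pyridine ring. N5 now bears three ring bonds, and the product is drawn with no formal charges.

What stays as it was? The second pyridine ring and its link to the first ring are untouched, and no hydrogen changes place, so reactant and product are isomers.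

Counted from the reactant at its lowest located minimum: electronic energies, gas phase, geometries from B3LYP-D3(BJ)/def2-SVP throughout. 21.1 kcal/mol at B3LYP-D3(BJ)/def2-SVP, 20.5 kcal/mol at B3LYP-D3(BJ)/def2-TZVP: this step's barrier moves by -0.6 kcal/mol between the two. That move has a median of -0.1 kcal/mol in its class (355 steps computed alike) and runs from -0.5 kcal/mol to +0.7 kcal/mol in eight of ten: this step lies under the lower end of that span. A small median move, -0.1 kcal/mol: on a next step of this class computed alike allow for 0.8 kcal/mol around the barrier at B3LYP-D3(BJ)/def2-SVP with the median added: so near the sum came to the barrier at B3LYP-D3(BJ)/def2-TZVP in eight of ten or more of these steps. Tried on this step: 21.0 kcal/mol expected, 20.5 kcal/mol found at B3LYP-D3(BJ)/def2-TZVP: off by 0.5 kcal/mol, inside the allowance.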